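In `CC[C:8]#[N+:3][CH-:6][C:7]1=[C:5]([CH3:9])CCCC1>>CC/[CH:8]=[N:3]/[CH:6]=[C:7]1/CCCC[C:5]1=[CH2:9]`, the bond to be made is H9-C8 and the bond to be broken is H9-C9. The step drawn here, read from left to right, is a [1,6] shift of hydrogen from a methyl group, cis to the dipole on the far carbon of the vinyl group, to the nitrile carbon of a C-vinyl nitrile ylide, giving a 2-azatriene. The reactant carries two formal charges: N3 is positive and C6 is negative. N3 is triply bonded to C8, which bears an ethyl group. C6 bears one hydrogen and is singly bonded to C7. C7 and C5 are the two alkene carbons of a six-membered ring, whose other four members are methylene carbons, and C5 bears the methyl carbon C9, with H9 among its three hydrogens. H9 passes from C9 to C8. C9-C5 rises to a double bond, which makes C9 a terminal methylene carbon outside the ring. C5-C7 drops to a single bond, and C7-C6 rises to a double bond. The product carries no formal charges. Its C8 holds the former H9 and the ethyl group and is doubly bonded to N3, and N3 is singly bonded to C6. The geometries are those optimised in the gas phase, and a solvent model enters by single-point energies on them; as its zero a barrier has the reactant at its lowest located minimum; the barriers told here are electronic energies, all at B3LYP-D3(BJ)/def2-SVP. In the gas phase this step's barrier is 13.9 kcal/mol; in a conductor-like polarizable continuum model of toluene it is 14.5 kcal/mol, and the shift is +0.6 kcal/mol. With 166 steps of this class counted, a median shift of +0.6 kcal/mol is found, and a span of +0.4 kcal/mol to +0.8 kcal/mol for eight of ten; this step belongs to those counted and lies within that span. When a further step of the class is taken up, the barrier in the conductor-like model of toluene is estimated as the one in the gas phase plus 0.6 kcal/mol; the margin that goes with the estimate is 0.2 kcal/mol (so far does the span reach from its median); the margin is on the shift alone, not on how true the continuum model is. Put to this step, the rule gives 13.9 kcal/mol plus 0.6 kcal/mol, or 14.5 kcal/mol: to the tenth the barrier computed in the conductor-like model of toluene; had nothing been added, 0.6 kcal/mol would lie between the two.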